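For the bonds that have to be made and broken, we need the step on the board: `CCC[C:3]([CH:2]=[CH2:7])=[CH2:6].CO/[CH:8]=[CH:1]/C#N>>CCC[C:3]1=[CH:2][CH2:7][C@H:1](C#N)[C@@H:8](OC)[CH2:6]1`. C7-C1 and C6-C8 are the two new bonds, and both belong to the six-membered ring of the drawn product. Nothing in the drawing parts two atoms outright, but the bond orders change. C1-C8 drops to a single bond, C3-C6 drops to a single bond, and C7-C2 drops to a single bond. C2-C3 rises to a double bond. The propyl chain stands on C3, the methoxy group on C8 and the cyano group on C1. The step drawn here, read from left to right, is a Diels-Alder reaction.

We have one saddle point to talk about, the exo one with the cyano group as reference group, and at it the reacting atoms form a ring of six atoms. That saddle point and the minima on both sides were optimised at B3LYP-D3(BJ)/def2-SVP, and every other level we write up is a single point on those geometries. Two things are open. How high is the barrier at each level? And how far apart do the levels put the barrier and the reaction energy for this one step?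

Energies are given in electronic energy at B3LYP-D3(BJ)/def2-SVP in the gas phase and a barrier is counted from the separated molecules, unless something else is named. The calculation gives a barrier of 19.3 kcal/mol above the separated molecules, in electronic energy at B3LYP-D3(BJ)/def2-SVP in the gas phase. For the whole step, from the two reactants to the product, we write down a reaction energy of -39.7 kcal/mol between the separate, relaxed molecules of the two sides, in electronic energy at B3LYP-D3(BJ)/def2-SVP in the gas phase.

Now we leave the structures alone and change the level to B3LYP/6-31G(d). Single points on those geometries give a barrier of 28.8 kcal/mol above the separated molecules, in electronic energy at B3LYP/6-31G(d)//B3LYP-D3(BJ)/def2-SVP in the gas phase. Beside it we write a reaction energy of -32.6 kcal/mol between the separate, relaxed molecules of the two sides, in electronic energy at B3LYP/6-31G(d)//B3LYP-D3(BJ)/def2-SVP in the gas phase. From B3LYP-D3(BJ)/def2-SVP to B3LYP/6-31G(d)//B3LYP-D3(BJ)/def2-SVP the barrier, counted from the separated molecules, rises by 9.5 kcal/mol; both barriers are in electronic energy in the gas phase.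

Let us fill in the last column of the board, ωB97M-V/def2-TZVP, with the structures still untouched. Here we find a barrier of 25.2 kcal/mol above the separated molecules, in electronic energy at ωB97M-V/def2-TZVP//B3LYP-D3(BJ)/def2-SVP in the gas phase. Next to it we note a reaction energy of -42.5 kcal/mol between the separate, relaxed molecules of the two sides, in electronic energy at ωB97M-V/def2-TZVP//B3LYP-D3(BJ)/def2-SVP in the gas phase. From B3LYP-D3(BJ)/def2-SVP to ωB97M-V/def2-TZVP//B3LYP-D3(BJ)/def2-SVP the barrier, counted from the separated molecules, rises by 5.9 kcal/mol; both barriers are in electronic energy in the gas phase.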